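Look at what the two paths share before you look at anything else. Both start from the same two molecules, the diene `CC1(C)[CH:5]=[CH:1][CH:4]=[CH:8]1` and the dienophile `CNC(=O)[CH:7]=[CH2:3]`. The diene is a five-membered ring: a double bond joins C5 and C1, another joins C4 and C8, and the remaining ring carbon carries two methyl groups and links C5 to C8. The dienophile has its double bond between C3 and C7. C3 is a methylene end, and C7 bears the methylcarbamoyl group.

Here is the reaction as drawn for the endo path: `CC1(C)[CH:5]=[CH:1][CH:4]=[CH:8]1.CNC(=O)[CH:7]=[CH2:3]>>CNC(=O)[C@@H:7]1[C@H:8]2C(C)(C)[C@H:5]([CH:1]=[CH:4]2)[CH2:3]1`. Which atom of the dienophile meets which atom of the diene? C3 meets C5, and C7 meets C8. Two bonds form, C5-C3 and C8-C7, and the reacting atoms make a ring of six. Now read the other changes off the drawing. C5-C1 drops to a single bond, C4-C8 drops to a single bond, C3-C7 drops to a single bond, and C1-C4 rises to a double bond. In the product, the carbon with the two methyl groups bridges C5 and C8.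

Where, then, is the fork, with the same bonds on both sides? It lies in the name of the path. One path is endo and leads to `CNC(=O)[C@H:7]1[CH2:3][C@H:5]2[CH:1]=[CH:4][C@@H:8]1C2(C)C`; the other is exo and leads to `CNC(=O)[C@@H:7]1[CH2:3][C@H:5]2[CH:1]=[CH:4][C@@H:8]1C2(C)C`. On the endo path the methylcarbamoyl group points towards the diene's two inner carbons, and on the exo path it points away from them. The two drawn products differ only in the arrangement at C7. In both transition states the amide carbonyl group is s-cis to the C3-C7 double bond, and both paths carry the same labels, so you can lay one beside the other atom for atom.

That leaves you three questions. How long are the two forming bonds at each transition state? How high is each barrier? And what sets the two transition states apart?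

Take the endo path: C8-C7 at the endo transition state, 2.42 Å, is longer than C5-C3, 2.11 Å. Now the exo path: C8-C7 at the exo transition state, 2.40 Å, is longer than C5-C3, 2.15 Å.

So how high is each barrier? Here the level is ωB97M-V/def2-TZVP//B3LYP-D3(BJ)/def2-SVP in the gas phase, energies are told in electronic energy and a barrier is measured from the separated molecules, save where something else is named. Set the two paths side by side, and going from the endo path to the exo path raises the barrier in electronic energy above the separated molecules at ωB97M-V/def2-TZVP//B3LYP-D3(BJ)/def2-SVP in the gas phase by 4.5 kcal/mol, from 16.6 kcal/mol to 21.1 kcal/mol. As for the verdict, the endo path is favoured over the exo path, of the paths computed.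

What sets the two transition states apart? Return to the forming bonds and compare C5-C3 on the two paths: C5-C3 at the exo transition state, 2.15 Å, is longer than that bond at the endo transition state, 2.11 Å. What about the other bond, and the progress of each bond? The bond orders are of Wiberg's kind, in the IAO basis, at B3LYP-D3(BJ)/def2-SVP. With that settled, the two paths are about the same in the C8-C7 distance, the share of its change in bond order that C5-C3 has made and the share of its change in bond order that C8-C7 has made, all at the transition state. Where on its path does each transition state stand? The transition state is early in both paths.

And the products at the far side of the fork? In the calculation, the reaction energy in electronic energy between the separate, relaxed molecules of the two sides at ωB97M-V/def2-TZVP//B3LYP-D3(BJ)/def2-SVP in the gas phase on the endo path, -29.5 kcal/mol, and that on the exo path, -29.1 kcal/mol, are about the same. One more comparison remains for you to weigh yourself: the barrier in electronic energy above the separated molecules at B3LYP-D3(BJ)/def2-SVP in the gas phase on the exo path, 14.4 kcal/mol, is higher than that on the endo path, 11.2 kcal/mol.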